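Which bonds have to be made, and which lost, on the way from left to right in `C/[N:9]=[N+:8](\C)[N-:4]C(=O)C(F)(F)F.CO[C:3](C)=[CH2:1]>>CO[C@@:3]1(C)[N:9](C)[N:8](C)[N:4](C(=O)C(F)(F)F)[CH2:1]1`?

The step drawn here, read from left to right, is a 1,3-dipolar cycloaddition of an azimine to an alkene.

Which bonds are new? N9-C3 forms and N4-C1 forms, and each of these two bonds joins an atom of one reactant to an atom of the other.

Which bonds are lost? Each pair of atoms bonded on the left stays connected on the right, and the two drawn double bonds are what goes: N9-N8 drops to a single bond, and C3-C1 drops to a single bond.

What are the two molecules on the left? One is an open chain of three nitrogens. Its end atom N9 bears a methyl group and is doubly bonded to the middle atom N8, which bears a second methyl group and the formal positive charge. The other end atom, N4, bears a trifluoroacetyl group and the formal negative charge. The second molecule is an enol ether, with a methoxy group and a methyl group on C3, and with C1 as the methylene end of its double bond.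

Which end of the chain bonds to which carbon? N9, the methylated end, bonds to C3, the carbon with the two substituents. N4, the acylated end, bonds to the methylene carbon C1.

What stands on the right? A single neutral molecule stands there, a saturated ring of five atoms: three nitrogens and two carbons. The drawing gives C3 a defined configuration.

The two reaction energies told here are taken between the separate, relaxed molecules of the two sides, as the product side's energy less the reactant side's; throughout this class two molecules become one; geometries, harmonic frequencies and energies are all computed at B3LYP-D3(BJ)/def2-SVP in the gas phase; each species counts as an ideal gas at 1 atm, 298.15 K. In electronic energy the reaction energy is -43.3 kcal/mol, in free energy -23.8 kcal/mol: this step's correction comes to +19.5 kcal/mol. Two molecules end as one, so free motion has turned into vibration: the entropy term alone comes to +16.4 kcal/mol; the remaining +3.1 kcal/mol of the correction comes from zero-point energy and thermal enthalpy. Across all classes, over 22,021 computed steps in which two molecules become one (none larger than 28 non-hydrogen atoms), the corrections centre on a median of +18.1 kcal/mol, with four in five between +16.1 kcal/mol and +19.7 kcal/mol; without a class to go by, the estimate is the electronic reaction energy plus 18.1 kcal/mol, give or take 2.0 kcal/mol. That margin comes from the classes counted, most of them cycloadditions, and does not hold for every class: many steps that join two molecules add only about 15 kcal/mol. The 232 steps counted for this class have their median correction at +19.0 kcal/mol, and four in five of the corrections lie between +17.4 kcal/mol and +19.8 kcal/mol; the step told here stands inside that range. To estimate the reaction energy in free energy of a further step of this class, add 19.0 kcal/mol to its electronic reaction energy and allow 1.6 kcal/mol, as far as that range reaches from the median; the two margins come from how far the corrections scatter; the error of the level itself is in neither. Worked on this step, the rule by the count of molecules gives -25.2 kcal/mol; computed: -23.8 kcal/mol; 1.4 kcal/mol apart, inside the count's margin of 2.0 kcal/mol. The class's rule yields -43.3 kcal/mol plus 19.0 kcal/mol, that is -24.3 kcal/mol, and leaves 0.5 kcal/mol to the computed -23.8 kcal/mol: inside the class's margin of 1.6 kcal/mol; here the class's rule comes nearer.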